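Question: for the step `[H]/N=[CH:1]/[N:9]=[C:5](/N)C(N)O>>N=[C:1]=[N:9][CH:5](N)C(N)O`, which bonds change, what does the saddle point look like, and how high is the barrier in each direction?

Read the reactant `[H]/N=[CH:1]/[N:9]=[C:5](/N)C(N)O` as drawn. C1 is an imine carbon: it has a double bond to an outer nitrogen that bears a hydrogen, it carries H1, and it has a single bond to N9. N9 in turn has a double bond to C5. C5 carries an amino group and a carbon that bears both an amino group and a hydroxyl group. In the product `N=[C:1]=[N:9][CH:5](N)C(N)O`, the former H1 sits on C5, and C1 holds double bonds to both of its nitrogen neighbours.

Setting the two drawings side by side gives the list of changes. C5-H1 forms. C1-H1 breaks. C1-N9 rises to a double bond. C5-N9 drops to a single bond. The reacting atoms C1, H1, C5 and N9 make a ring of four atoms at the saddle point, with N9 as the bridge between the two carbons that share the hydrogen.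

How long are the two bonds to H1 at the saddle point? The calculation gives C5-H1 at 1.50 Å and C1-H1 at 1.40 Å at the transition state.

How far has each bond come? For what follows, bond orders are Wiberg bond orders in the IAO basis and charges are IAO charges, at B3LYP-D3(BJ)/def2-SVP on the data set's geometries. On the two bonds to hydrogen: C5-H1 has made 39% of its change in bond order at the transition state, and C1-H1 has made 52% of its change in bond order. The calculation also gives on average the two forming and breaking bonds stand at 46% of their change in bond order. What of the two bonds at the bridging nitrogen? The calculation finds C1-N9 with a bond order of 1.46 and C5-N9 with a bond order of 1.06. Which side does the saddle point look like? By the calculation, this is a central transition state.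

What kind of hydrogen sits between the two carbons? The calculation puts -0.01 e on H1 at the transition state, with 0.27 e on C1 and 0.27 e on C5.

Now the energies, for which the level is B3LYP-D3/TZVP in the gas phase and the energies are given in electronic energy, unless something else is named; a barrier is counted from the reactant as the data set optimised it on its own. The energies are the RGD1 data set's own, at B3LYP-D3/TZVP; the set assigned the saddle point to this reaction with a trained classifier and reports no path followed from it at a DFT level; bond orders and charges are ours, at B3LYP-D3(BJ)/def2-SVP on the data set's geometries. How high is the climb? The calculation gives a barrier of 71.0 kcal/mol in electronic energy at B3LYP-D3/TZVP in the gas phase (above the reactant as the data set optimised it on its own). How do the two sides compare? The calculation gives a reaction energy of 14.8 kcal/mol in electronic energy at B3LYP-D3/TZVP in the gas phase (between the molecules of the two sides, each as the data set optimised it on its own). For the way back the calculation gives a reverse barrier of 56.1 kcal/mol in electronic energy at B3LYP-D3/TZVP in the gas phase (above the product as the data set optimised it on its own).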